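The bond to be made in `C#[C:9][NH:2][C:3](O)=[O:5]>>[H]/[N:2]=[C:3](\O)[O:5][C:9]#C` is C9-O5, and the bond to be broken is N2-C9. What changes in this step is this: a carbon-oxygen bond forms, a carbon-nitrogen bond breaks, a carbon-nitrogen single bond becomes a double bond and a carbon-oxygen double bond becomes a single bond; the class of this step holds steps that start from one molecule, taken from two public data sets and computed anew, that share one pattern of such changes with it. Of a structure only the changing bonds, and which of them have an atom in common, decide on membership; 10 non-hydrogen atoms is the largest member's size. What are you looking at on the left? It is a carbamic acid whose nitrogen carries an ethynyl group. N2 bears one hydrogen and has two carbon neighbours, C3 and C9. C3 is the carboxyl carbon: it holds a hydroxyl group, a double bond to O5 and a single bond to N2. C9 is the inner carbon of the ethynyl group, triple-bonded to a terminal carbon that carries one hydrogen. O5 has C3 as its one neighbour. What happens to the bonds around C3? N2-C3 rises to a double bond and C3-O5 drops to a single bond. And where does the ethynyl group end up? You find it on O5, which now links C3 to C9, while N2 now bears its hydrogen and the double bond to C3. What shape do the reacting atoms take at the saddle point? There N2, C3, O5 and C9 form a ring of four atoms. Electronic energies in the gas phase, barriers from the minimum at the reactant end of the path; both levels on geometries from B3LYP-D3(BJ)/def2-SVP. This step's barrier reads 74.5 kcal/mol at B3LYP/def2-SVP and 74.8 kcal/mol at B3LYP-D3(BJ)/def2-SVP, a move by +0.3 kcal/mol. Among the 122 steps of its class computed alike the median move is +0.3 kcal/mol; between -0.5 kcal/mol and +1.0 kcal/mol lie eight of ten: this step lies inside that span. The class's median move is small, +0.3 kcal/mol, so it is the allowance that counts; for a next step of this class computed alike, add the class's median to its barrier at B3LYP/def2-SVP and allow 0.8 kcal/mol either way for the barrier at B3LYP-D3(BJ)/def2-SVP: eight of ten or more of the counted steps lay inside. If nothing is added, this step's barrier at B3LYP/def2-SVP is 0.3 kcal/mol off the one at B3LYP-D3(BJ)/def2-SVP; once the median is added the distance is 0.0 kcal/mol (the sum: 74.8 kcal/mol): within the allowance. This step is one of the 122 steps counted.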